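`CC(=O)/[CH:4]=[N+:1](\C)[CH2-:7].COC[CH:8]=[CH2:3]`

What happens to the barrier of this ring closure when the methyl group on C8 gives way to a methoxymethyl group?

Start with the methoxymethyl reaction as drawn: `CC(=O)/[CH:4]=[N+:1](\C)[CH2-:7].COC[CH:8]=[CH2:3]>>COC[C@H:8]1[CH2:7][N:1](C)[C@@H:4](C(C)=O)[CH2:3]1`. The dipole `CC(=O)/[CH:4]=[N+:1](\C)[CH2-:7]` has N1 as its middle atom, with C7 on one side and C4, which carries the acetyl group, on the other. The alkene `COC[CH:8]=[CH2:3]` offers C3 and C8. C4-C3 forms, C7-C8 forms, and C3-C8 and N1-C4 each drop to a single bond. The product `COC[C@@H]1C[C@H](C(C)=O)N(C)C1` has a five-membered ring.

Where does the change sit? The methyl member pairs the same dipole with the alkene `[CH2:3]=[CH:8]C`. In both alkenes the varied group stands on C8, an atom that gains a bond, C7-C8. Three questions stay open. What happens to the barrier? What do the two transition states look like? Where does each step end?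

The barrier comes first. Throughout, the level is ωB97M-V/def2-TZVP//B3LYP-D3(BJ)/def2-SVP in the gas phase, the energies are given in electronic energy and a barrier is counted from the separated molecules, unless something else is named. In the calculation, going from the methyl member to the methoxymethyl member lowers the barrier in electronic energy above the separated molecules at ωB97M-V/def2-TZVP//B3LYP-D3(BJ)/def2-SVP in the gas phase by 2.5 kcal/mol, from 5.8 kcal/mol to 3.3 kcal/mol.

What do the transition states look like? The optimised structure for the methoxymethyl member is endo, with the acetyl C=O s-cis to the N1-C4 bond. For the methyl member, it is endo, with the acetyl C=O again s-cis. For the comparison of the two, by bond order is meant the Wiberg bond order in the IAO basis, by charge the IAO charge, at B3LYP-D3(BJ)/def2-SVP.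

The atom to ask about is C8, the end of C7-C8 that carries the group. What charge does it hold at the transition state? The charge on C8 at the transition state of the methyl member, -0.14 e, is more positive than that at the transition state of the methoxymethyl member, -0.18 e.

Then the new bonds themselves, C7-C8 and C4-C3: how far have they come, and how evenly? The transition state is early in both members, and the two members are about the same in the mean share of their change in bond order that the two forming bonds have made, the charge on C4, the charge on C7, the charge on C3 and the synchronicity, all at the transition state.

Where does each step end, with `COC[C@@H]1C[C@H](C(C)=O)N(C)C1` on one side of the comparison and `CC(=O)[C@H]1C[C@@H](C)CN1C` on the other? The reaction energy in electronic energy between the separate, relaxed molecules of the two sides at ωB97M-V/def2-TZVP//B3LYP-D3(BJ)/def2-SVP in the gas phase for the methyl member, -60.8 kcal/mol, and that for the methoxymethyl member, -61.7 kcal/mol, are about the same.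

How far does the effect on the barrier hang on the method? The barrier in electronic energy above the separated molecules at B3LYP-D3(BJ)/def2-SVP in the gas phase for the methyl member, 2.3 kcal/mol, is higher than that for the methoxymethyl member, -0.6 kcal/mol.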